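I start with what is drawn. Partner A is `[CH2:2]=[NH+:4][N-:3]C`, which bears C2, N3, N4 and H4, and partner B is `[CH2:1]=[NH:5]`, which bears C1 and N5. In partner A, N3 bears a methyl group and a formal negative charge. Its neighbour N4 bears a formal positive charge, the hydrogen H4 and a double bond to the methylene carbon C2. Partner B is small: a methylene carbon, C1, double-bonded to N5, which has one hydrogen of its own.

Now the product, `[CH2:2]=[N:4][N:3](C)[CH2:1][NH2:5]`. C1-N3 forms. N5-H4 forms. N4-H4 breaks. Both formal charges are gone. I commit to that list and move on.

What would one expect from the structures alone? The forecaster reasoned that the negative N3 should attack C1. It reasoned that N5 should become a proton acceptor only as the double bond of partner B gives way. The proton on the positive N4 was thought to be acidic. So the forecaster expected the new carbon-nitrogen bond to be further along than the new N-H bond at the saddle point. It pictured H4 between the two nitrogens but still closer to N4. The forecaster argued that the vanishing charges and the new sigma bond should keep the climb within reach, while the bent geometry of the proton transfer should cost something.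

Now the saddle point itself. The optimised structure has C1-N3 at 2.28 Å and N5-H4 at 1.63 Å and N4-H4 at 1.11 Å at the transition state. On the carbon-nitrogen distance, the forecast of 1.85 Å for C1-N3 came out 0.43 Å too short. The forecast of 1.35 Å for N5-H4 came out 0.28 Å too short.

How far has each bond come? One convention before I answer: bond orders are Wiberg bond orders in the IAO basis and charges are IAO charges, at B3LYP-D3(BJ)/def2-SVP. In these terms C1-N3 stands at 30% of its change in bond order at the transition state, and N5-H4 stands at 16% of its change in bond order. For the bond that breaks, N4-H4 stands at 18% of its change in bond order. The blind forecast that C1-N3 would be further along than N5-H4 at the transition state has the numbers leaning in its favour: they put C1-N3 ahead, though not by enough on every measure for a firm call. For the proton's two bonds I can say something definite: along the path N4-H4 and N5-H4 change together. As to shape, along the path the bonds change in one stage. Where between the two ends does the saddle point lie? This is an early transition state.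

What moves in the imaginary mode? I find a single imaginary frequency of 256i cm-1, and of the stretching of the three forming and breaking bonds in the imaginary mode, C1-N3 makes up 75%.

Only now the energies. The convention: the level is ωB97M-V/def2-TZVP//B3LYP-D3(BJ)/def2-SVP in the gas phase and the energies are given in electronic energy, unless something else is named; a barrier is counted from the complex of the two partners. Where does the step end? The calculation gives a reaction energy in electronic energy between the minima at the two ends of the path at ωB97M-V/def2-TZVP//B3LYP-D3(BJ)/def2-SVP in the gas phase that comes to -41.3 kcal/mol. The climb comes out as a barrier of 17.6 kcal/mol in electronic energy above the complex of the two partners at ωB97M-V/def2-TZVP//B3LYP-D3(BJ)/def2-SVP in the gas phase. Concerning that height, the blind forecast of 14.0 kcal/mol for the barrier in electronic energy above the complex of the two partners at ωB97M-V/def2-TZVP//B3LYP-D3(BJ)/def2-SVP in the gas phase came out 3.6 kcal/mol too low.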